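The forecaster could see the structures, the bonds that change, the level, the medium and what was asked; it could see no number of the calculation. The reaction as drawn is `C[OH:8].[H]/N=[CH:1]/[CH:9]=C>>[H]/N=[CH:1]/[O:8]C.C=[CH2:9]`. Here partner A is `C[OH:8]`, which bears H8 and O8, and partner B is `[H]/N=[CH:1]/[CH:9]=C`, which bears C1 and C9.

Which bonds are at stake? Two bonds form and two break: H8-C9 and O8-C1 form, while O8-H8 and C1-C9 break. In partner B, C1 carries the nitrogen through a double bond and is joined to C9 by a single bond. C9 stands in a carbon-carbon double bond, which it keeps. In partner A, O8 carries a methyl group and H8. At the transition state the reacting atoms form a ring of four atoms.

What would such an exchange cost, and what would its transition state look like? The forecaster reasoned that no nucleophile or base was present to split the change into separate steps. It expected the whole exchange to pass through one four-membered ring of partial bonds. The forecaster thought such an exchange costly by nature. The hydrogen would have to travel a bent path between oxygen and carbon. The forecaster supposed that the carbon-carbon bond would have to break with nothing to stabilise a carbanion or a carbocation, but that is mistaken for a cation at C1, which the nitrogen lone pair would stabilise. The forecaster judged that the nitrogen would make C1 electrophilic enough to engage the oxygen lone pair. It argued that the vinyl group would offer C9 little help. The forecaster inferred a single figure for the barrier from these costs. The transition state should be central, with the hydrogen roughly shared. The forecaster pictured C1-C9 as stretched and O8-C1 as still long.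

How high is the barrier? For the energies, what follows is electronic energy at ωB97M-V/def2-TZVP on geometries from B3LYP-D3(BJ)/def2-SVP in the gas phase wherever nothing else is named, with each barrier counted from the separated molecules. The first estimate is a barrier of 74.5 kcal/mol in electronic energy above the separated molecules at B3LYP-D3(BJ)/def2-SVP in the gas phase. Next comes a barrier of 81.8 kcal/mol in electronic energy above the separated molecules at M06-2X/def2-TZVP//B3LYP-D3(BJ)/def2-SVP in the gas phase. The reference value is a barrier of 81.8 kcal/mol in electronic energy above the separated molecules at ωB97M-V/def2-TZVP//B3LYP-D3(BJ)/def2-SVP in the gas phase. The blind forecast of 60.0 kcal/mol for the barrier in electronic energy above the separated molecules at ωB97M-V/def2-TZVP//B3LYP-D3(BJ)/def2-SVP in the gas phase was 21.8 kcal/mol too low.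

And how do the two sides of the reaction compare? Between them stands a reaction energy of -4.2 kcal/mol in electronic energy between the separate, relaxed molecules of the two sides at ωB97M-V/def2-TZVP//B3LYP-D3(BJ)/def2-SVP in the gas phase.

Where do the heavy atoms stand at the crest? The new bond from oxygen to carbon ends the step with O8-C1 measuring 1.34 Å at the product end of the path. The optimised structure has O8-C1 measuring 1.65 Å at the transition state. The forecast of 1.85 Å for O8-C1 was 0.20 Å too long.

The carbon-carbon bond that breaks starts from C1-C9 measuring 1.47 Å at the reactant end of the path. The optimised geometry shows C1-C9 measuring 1.86 Å at the transition state. The forecast of 2.05 Å for C1-C9 was 0.19 Å too long.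

Where is the hydrogen on its way across the ring? The path begins with O8-H8 measuring 0.97 Å at the reactant end of the path and finishes with H8-C9 measuring 1.09 Å at the product end of the path. Between these two ends stand O8-H8 measuring 1.21 Å at the transition state and H8-C9 measuring 1.39 Å.

What does each partner pay for its new shape? The electronic distortion energy of partner A at B3LYP-D3(BJ)/def2-SVP in the gas phase, 25.0 kcal/mol, is smaller than that of partner B, 60.5 kcal/mol. Beside this comes an electronic interaction energy of -11.1 kcal/mol between the two distorted partners at the transition state at B3LYP-D3(BJ)/def2-SVP in the gas phase.

Which way does charge travel across the ring? Here charges are IAO charges and bond orders are Wiberg bond orders in the IAO basis, at B3LYP-D3(BJ)/def2-SVP. In the calculation, partner A has given up 0.14 e of charge at the transition state, and partner B has taken up 0.14 e of charge at the transition state. On the oxygen, the path begins with O8 with a charge of -0.53 e at the reactant end of the path and reaches O8 with a charge of -0.39 e at the transition state. On the carbon that receives the hydrogen, it begins with C9 with a charge of -0.14 e at the reactant end of the path and reaches C9 with a charge of -0.32 e at the transition state.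

The last question is how far each bond has come at the crest. Of the two bonds that form, H8-C9 has made 38% of its change in bond order, and O8-C1 has made 56% of its change in bond order. Of the two that break, O8-H8 has made 51% of its change in bond order, and C1-C9 has made 50% of its change in bond order. In absolute terms, the bond order of H8-C9 at the transition state, 0.37, is smaller than that of O8-C1, 0.62, and the bond order of C1-C9 at the transition state, 0.54, is larger than that of O8-H8, 0.42. The four forming and breaking bonds have made 49% of their change in bond order on average at the transition state, and the path has a single stage. The blind forecast that the transition state would be central holds: the saddle point is central.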